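The bonds to be made and broken can be read off `C[c:7]1[n:1][cH:11][cH:4][n:6][n:5]1.C=CC[CH:2]=[CH2:10]>>C=CC[C@H:2]1[C@@:7]2(C)[N:1]=[CH:11][C@H:4]([N:6]=[N:5]2)[CH2:10]1`. The step drawn here, read from left to right, is a Diels-Alder reaction of an azine with an alkene or allene. The azine `C[c:7]1[n:1][cH:11][cH:4][n:6][n:5]1` is a six-membered ring of three nitrogen and three carbon atoms, running C7, N1, C11, C4, N6, N5 and back to C7. The alkene `C=CC[CH:2]=[CH2:10]` is an open chain of five carbon atoms with a double bond at each end, and the double bond that reacts is the one between C2 and C10. The new bonds are C7-C2 and C4-C10, and they tie the two ends of that double bond to two ring carbons that stand opposite each other, with two ring atoms between them on either path. C2-C10 drops to a single bond. In the former azine ring, N5-N6 and N1-C11 each rise to a double bond, while C7-N5, C7-N1, N6-C4 and C11-C4 each drop to a single bond. No bond of the left side is gone entirely from the right side. Of the four reacting carbons, C7 carries a methyl group, C2 an allyl group, C4 one hydrogen and C10 two hydrogens. The product `C=CC[C@@H:2]1[CH2:10][C@@H:4]2[CH:11]=[N:1][C@@:7]1(C)[N:5]=[N:6]2` is a single bicyclic molecule with C7 and C4 as its bridgeheads, linked by three bridges of two atoms each: N1 and C11, N5 and N6, C2 and C10. Its drawing fixes the configuration at C2, C7 and C4. The geometries, the harmonic frequencies and the energies all come from one level, B3LYP-D3(BJ)/def2-SVP in the gas phase; the two reaction energies told here are taken between the separate, relaxed molecules of the two sides, as the product side's energy less the reactant side's; in this class two molecules become one; each species counts as an ideal gas at 1 atm, 298.15 K. For this step the calculation gives a reaction energy of -15.4 kcal/mol in electronic energy and of 3.7 kcal/mol in free energy: its correction is +19.1 kcal/mol. By itself the entropy term is +15.9 kcal/mol: of two molecules' translation and rotation only one molecule's is left in the product; zero-point energy and thermal enthalpy make up the other +3.2 kcal/mol of the correction. For the 22,021 computed steps of whatever class in which two molecules become one, the largest with 28 non-hydrogen atoms, the median of the corrections is +18.1 kcal/mol and four in five fall between +16.1 kcal/mol and +19.7 kcal/mol; for a step whose class is not counted, that gives: electronic reaction energy plus 18.1 kcal/mol, margin 2.0 kcal/mol. That margin comes from the classes counted, most of them cycloadditions, and does not hold for every class: many steps that join two molecules add only about 15 kcal/mol. For the 586 steps counted in this class alone the correction has a median of +18.7 kcal/mol and spans +17.4 kcal/mol to +20.2 kcal/mol in four cases of five; the step told here stands inside that range. On a further step of the class the estimate of the reaction energy in free energy is its electronic reaction energy plus 18.7 kcal/mol, give or take 1.5 kcal/mol, that range's farthest reach from its median; such a margin covers the correction alone and says nothing of how accurate either reaction energy is. For this step the count of molecules alone leads to 2.7 kcal/mol, the calculation to 3.7 kcal/mol: a gap of 1.0 kcal/mol, inside the count's margin of 2.0 kcal/mol. Worked with the class's median, -15.4 kcal/mol plus 18.7 kcal/mol comes to 3.3 kcal/mol, 0.4 kcal/mol from the computed 3.7 kcal/mol, inside the class's margin of 1.5 kcal/mol; on this step the class's rule is the closer of the two.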